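I begin with the groups on the reacting atoms. One molecule is the ketene `O=[C:7]=[C:3](F)F`. C3 carries two fluorine atoms, and C7 next to it carries the double-bonded oxygen. The other molecule is the alkyne `C[Si](C)(C)OC[C:9]#[CH:4]`. C4 is the alkyne end and carries a hydrogen. C9 carries a methylene group, which leads through an oxygen to the trimethylsilyl group. The product is `C[Si](C)(C)OC[C:9]1=[CH:4][C:3](F)(F)[C:7]1=O`.

I compare the two sides, bond by bond. C3-C4 forms. C7-C9 forms. C3-C7 drops to a single bond. C9-C4, drawn triple on the left, stands double on the right. The product holds a four-membered ring. The step drawn here, read from left to right, is a [2+2] cycloaddition of a ketene with an alkyne to a cyclobutenone.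

Now my questions. How high is the climb to the saddle point? What becomes of that number when I change the kind of energy? I fix the convention now. Here the level is ωB97M-V/def2-TZVP//B3LYP-D3(BJ)/def2-SVP in the gas phase, energies are told in electronic energy and a barrier is measured from the separated molecules, save where something else is named. For this step the calculation gives a 7.6 kcal/mol barrier above the separated molecules, in electronic energy at ωB97M-V/def2-TZVP//B3LYP-D3(BJ)/def2-SVP in the gas phase. That is my reference number.

I hold the saddle point fixed and vary one thing at a time. Zero-point energy is the vibrational energy that a molecule keeps even at absolute zero. With that term included, the saddle point sits at an 8.0 kcal/mol barrier above the separated molecules, in electronic energy with zero-point energy at ωB97M-V/def2-TZVP//B3LYP-D3(BJ)/def2-SVP in the gas phase. Going from electronic energy to electronic energy with zero-point energy at B3LYP-D3(BJ)/def2-SVP in the gas phase moves the barrier, counted from the separated molecules, by 0.4 kcal/mol: the two values count as about the same. I note that and turn to enthalpy. Here I write down a 7.6 kcal/mol barrier above the separated molecules, in enthalpy at ωB97M-V/def2-TZVP//B3LYP-D3(BJ)/def2-SVP in the gas phase. Going from electronic energy to enthalpy at B3LYP-D3(BJ)/def2-SVP in the gas phase moves the barrier, counted from the separated molecules, by 0.0 kcal/mol: the two values count as about the same.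

Now free energy, in the harmonic treatment. I write down a 20.7 kcal/mol barrier above the separated molecules, in free energy (harmonic, 1 atm) at ωB97M-V/def2-TZVP//B3LYP-D3(BJ)/def2-SVP in the gas phase. Going from electronic energy to free energy (harmonic, 1 atm) at B3LYP-D3(BJ)/def2-SVP in the gas phase raises the barrier, counted from the separated molecules, by 13.1 kcal/mol. Then I change the treatment of the low modes. That change brings a 21.4 kcal/mol barrier above the separated molecules, in free energy (low modes after Grimme, 1 atm) at ωB97M-V/def2-TZVP//B3LYP-D3(BJ)/def2-SVP in the gas phase. The standard state comes last. I go back to the harmonic treatment and get an 18.8 kcal/mol barrier above the separated molecules, in free energy (harmonic, 1 M) at ωB97M-V/def2-TZVP//B3LYP-D3(BJ)/def2-SVP in the gas phase. With the low modes treated the other way, I get a 19.5 kcal/mol barrier above the separated molecules, in free energy (low modes after Grimme, 1 M) at ωB97M-V/def2-TZVP//B3LYP-D3(BJ)/def2-SVP in the gas phase.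

Where does the step lead? I find a reaction energy that comes to -68.3 kcal/mol between the minima at the two ends of the path, in electronic energy at B3LYP-D3(BJ)/def2-SVP in the gas phase. I also find a reaction energy that comes to -71.4 kcal/mol between the minima at the two ends of the path, in electronic energy at ωB97M-V/def2-TZVP//B3LYP-D3(BJ)/def2-SVP in the gas phase.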